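`C1CC1[C:7](/[CH:8]=[CH:4]\[CH:6]=[CH2:5])=[O:9]`

What has to happen to the atoms before any energy is quoted? C5-O9 forms, and that new bond joins the methylene end of the chain to the carbonyl oxygen of `C1CC1[C:7](/[CH:8]=[CH:4]\[CH:6]=[CH2:5])=[O:9]`. C5-C6 drops to a single bond, C4-C8 drops to a single bond, and C7-O9 drops to a single bond. C6-C4 rises to a double bond, and C8-C7 rises to a double bond. The cyclopropyl group on C7 keeps all its bonds. The product `C1CC1[C:7]1=[CH:8][CH:4]=[CH:6][CH2:5][O:9]1` holds a six-membered ring with one oxygen in it.

How high is the saddle point of this ring closure, and does that question have one answer or several? A convention must be fixed at the start: energies are given in electronic energy at ωB97M-V/def2-TZVP//B3LYP-D3(BJ)/def2-SVP in the gas phase, unless something else is named, and a barrier is counted from the reactant at its lowest located minimum. Under that convention the closure of the ring has a barrier of 22.7 kcal/mol in electronic energy above the reactant at its lowest located minimum at ωB97M-V/def2-TZVP//B3LYP-D3(BJ)/def2-SVP in the gas phase.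

What must be known next is the kind of energy. Zero-point energy is the vibrational energy that a molecule keeps even in its lowest vibrational state. With that term included, going from electronic energy to electronic energy with zero-point energy at B3LYP-D3(BJ)/def2-SVP in the gas phase moves the barrier, counted from the reactant at its lowest located minimum, by 0.1 kcal/mol, which counts as about the same. And the thermal terms? For the enthalpy, going from electronic energy to enthalpy at B3LYP-D3(BJ)/def2-SVP in the gas phase moves the barrier, counted from the reactant at its lowest located minimum, by 0.9 kcal/mol, which counts as about the same. The free energy comes next, and the computed result is a barrier of 24.0 kcal/mol in free energy (harmonic, 1 atm) above the reactant at its lowest located minimum at ωB97M-V/def2-TZVP//B3LYP-D3(BJ)/def2-SVP in the gas phase. How are the low modes handled? With the other treatment the calculation finds a barrier of 23.7 kcal/mol in free energy (low modes after Grimme, 1 atm) above the reactant at its lowest located minimum at ωB97M-V/def2-TZVP//B3LYP-D3(BJ)/def2-SVP in the gas phase. Does the standard state matter for one molecule turning into one molecule? At the other standard state the harmonic treatment yields a barrier of 24.0 kcal/mol in free energy (harmonic, 1 M) above the reactant at its lowest located minimum at ωB97M-V/def2-TZVP//B3LYP-D3(BJ)/def2-SVP in the gas phase.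

The remaining question is what other levels make of the same structures. Side by side, on the geometries optimised at B3LYP-D3(BJ)/def2-SVP, the saddle point's and those of the minima on both sides, the barrier in electronic energy above the reactant at its lowest located minimum in the gas phase comes to 21.8 kcal/mol at B3LYP-D3(BJ)/def2-SVP, 20.4 kcal/mol at PBE0-D3(BJ)/def2-SVP, 23.7 kcal/mol at ωB97X-D/6-311+G(d,p), 23.8 kcal/mol at ωB97X-D/def2-TZVP and 22.7 kcal/mol at ωB97M-V/def2-TZVP. Each can also be set against the level of the geometry. As the first such step, going from B3LYP-D3(BJ)/def2-SVP to PBE0-D3(BJ)/def2-SVP//B3LYP-D3(BJ)/def2-SVP, in electronic energy in the gas phase, lowers the barrier, counted from the reactant at its lowest located minimum, by 1.4 kcal/mol. With another functional, going from B3LYP-D3(BJ)/def2-SVP to ωB97X-D/6-311+G(d,p)//B3LYP-D3(BJ)/def2-SVP, in electronic energy in the gas phase, raises the barrier, counted from the reactant at its lowest located minimum, by 1.9 kcal/mol. Finally, going from B3LYP-D3(BJ)/def2-SVP to ωB97X-D/def2-TZVP//B3LYP-D3(BJ)/def2-SVP, in electronic energy in the gas phase, raises the barrier, counted from the reactant at its lowest located minimum, by 2.0 kcal/mol.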